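`C[C@@H]1[N:4]([CH3:7])[CH2:9]1`

A methyl group, C7, sits on the ring nitrogen N4, and a second methyl group sits on the ring carbon next to C9, in `C[C@@H]1[N:4]([CH3:7])[CH2:9]1>>C[C@@H]1[N+:4]([CH2-:7])=[CH:9]1.[H][H]`. This step is classed by the bonds that change in it: a hydrogen-hydrogen bond forms, two carbon-hydrogen bonds break and a carbon-nitrogen single bond becomes a double bond; the other members are steps that start from one molecule, taken from two public data sets and computed anew, that share this pattern. Membership goes by the changing bonds and by which of them share an atom, not by what else the molecule bears; the largest member has 7 non-hydrogen atoms.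

The reactant, `C[C@H]1[CH2:9][N:4]1[CH3:7]`, is an aziridine, with a ring of three members: one nitrogen and two carbons. C9 is the unsubstituted ring carbon, and it is bonded directly to N4, as C7 is, so the two hydrogens that react come from two different carbons on the same nitrogen. N4 itself carries no hydrogen. C7 starts with three hydrogens, among them H7, and C9 starts with two, among them H9. The C7-H7 bond breaks, the C9-H9 bond breaks, and the new H9-H7 bond forms, which sends those two hydrogens off as molecular hydrogen, `[H][H]`. The other product, `[CH2-:7][N+:4]1=[CH:9][C@@H]1C`, keeps its ring of three and has a new double bond in that ring, running from N4 to C9. N4 now bears a formal positive charge, C7 bears a formal negative charge and two hydrogens, and C9 bears one hydrogen.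

Barriers from the minimum at the reactant end of the path, in electronic energy, in the gas phase, on geometries optimised at B3LYP-D3(BJ)/def2-SVP. This step's barrier is 82.4 kcal/mol at B3LYP/def2-SVP and 80.8 kcal/mol at B3LYP-D3(BJ)/def2-SVP: it moves by -1.6 kcal/mol. Over 49 steps of the class, computed alike, that change has a median of -1.6 kcal/mol; its middle eight tenths run from -2.1 kcal/mol to -1.2 kcal/mol: this step lies inside that span. For a next step computed alike expect the barrier at B3LYP-D3(BJ)/def2-SVP within 0.5 kcal/mol of its barrier at B3LYP/def2-SVP plus the class's median: in the class itself that held for eight of ten or more of the steps. This step's own barriers, 82.4 kcal/mol at B3LYP/def2-SVP and 80.8 kcal/mol at B3LYP-D3(BJ)/def2-SVP, differ by 1.6 kcal/mol; once the median is added the distance is 0.0 kcal/mol (the sum: 80.8 kcal/mol): within the allowance. This step belongs to the 49 steps counted.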